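On seeing `C[C:3]1=[C:7](N)[O:4][NH:5][CH2:6]1` beside `[O-:4][NH+:5]=[CH2:6]` and `C[C:3]#[C:7]N`, the forecaster thought of a cycloaddition run backwards. The drawn structures allow that reading. The starting molecule is a ring of five atoms. C6-C3 breaks and C7-O4 breaks, and what remains is a three-atom fragment of O4, N5 and C6 and a two-carbon fragment, C3 and C7, that carries the methyl and the amino group.

How high is the climb? The forecaster reasoned that the ring-forming direction should release much energy, since two sigma bonds would replace two pi bonds. It reasoned that the reverse would have to pay this back on top of the forward barrier. The forecaster thought that the weak nitrogen-oxygen bond and the amino group next to the new triple bond would trim the cost somewhat.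

What would the saddle point look like? The forecaster argued that the reverse of an early ring closure should be late, with both breaking bonds expected to be stretched and the fragments expected to look like the products already. The forecaster reasoned that the amino nitrogen would support positive character growing on C7 while O4 would take up negative charge. It concluded that C7-O4 should be the longer of the two at the saddle point and that C6-C3 should be the shorter.

What has to be known before any of this can be weighed? To begin with, whether there is a single saddle point of the right kind. In the calculation the path runs in one stage, and the saddle point has a single imaginary frequency of 438i cm-1.

Next the geometry, bond by bond. The carbon-carbon bond starts with C6-C3 measuring 1.51 Å at the reactant end of the path, and the optimised saddle point has C6-C3 measuring 2.19 Å at the transition state. The forecast of 2.05 Å for C6-C3 came out 0.14 Å too short, which counts as a hit. The carbon-oxygen bond begins with C7-O4 measuring 1.38 Å at the reactant end of the path and arrives at C7-O4 measuring 2.19 Å at the transition state. On this second distance, the forecast of 2.20 Å for C7-O4 came out 0.01 Å too long, which counts as a hit.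

A length alone says nothing about how much bonding is left, and that needs another quantity. A word on definitions: by bond order is meant the Wiberg bond order in the IAO basis, by charge the IAO charge, at B3LYP-D3(BJ)/def2-SVP. What remains between the fragments is a bond order of 0.33 for C6-C3 at the transition state and a bond order of 0.26 for C7-O4. Inside the two-carbon fragment there is a bond order of 2.34 for C7-C3. How far along does that place the saddle point? By the computed bond orders, the two breaking bonds have made 71% of their change in bond order on average. The blind forecast that the transition state would be late holds: this is a late transition state.

Only the energy is still open, and an energy needs its convention stated. Here energies are given in electronic energy at ωB97M-V/def2-TZVP//B3LYP-D3(BJ)/def2-SVP in the gas phase, unless something else is named, and a barrier is counted from the minimum at the reactant end of the path. What does the fragmentation cost from end to end? The answer is a reaction energy of 48.3 kcal/mol in electronic energy between the minima at the two ends of the path at ωB97M-V/def2-TZVP//B3LYP-D3(BJ)/def2-SVP in the gas phase. How much does the height of the saddle point depend on the functional? Across the three levels, the barrier in electronic energy above the minimum at the reactant end of the path in the gas phase, always with the saddle point and the minima on both sides as optimised at B3LYP-D3(BJ)/def2-SVP, comes to 64.0 kcal/mol at B3LYP-D3(BJ)/def2-SVP, 68.8 kcal/mol at M06-2X/def2-TZVP and 70.7 kcal/mol at ωB97M-V/def2-TZVP. As for the height, the blind forecast of 45.0 kcal/mol for the barrier in electronic energy above the minimum at the reactant end of the path at ωB97M-V/def2-TZVP//B3LYP-D3(BJ)/def2-SVP in the gas phase came out 25.7 kcal/mol too low.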